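`C1CC1[N+:1](=[CH2:8])[O-:3].CC(=O)N(C)C[C:6]#[CH:5]`

Two bonds have to be made here, C8-C5 and O3-C6, and the reaction on the board is `C1CC1[N+:1](=[CH2:8])[O-:3].CC(=O)N(C)C[C:6]#[CH:5]>>CC(=O)N(C)C[C:6]1=[CH:5][CH2:8][N:1](C2CC2)[O:3]1`. Nothing is drawn as breaking outright, but C8-N1 drops to a single bond, and C5-C6 is drawn triple on the left and double on the right.

As drawn, from left to right, this step is a 1,3-dipolar cycloaddition of a nitrone to an alkyne.

Let us read the two partners. In the left-hand molecule N1 bears a formal positive charge and carries the cyclopropyl ring, C8 is the methylene end joined to N1 by a double bond, and O3 bears the formal negative charge. In the alkyne, C5 is the terminal carbon with its hydrogen, and C6 is the inner carbon that carries the methylene group leading to the acetylated methylamine nitrogen. C8 has to reach C5 and O3 has to reach C6, and in the product both formal charges are gone. At the saddle point the reacting atoms form a ring of five atoms: C8, C5, C6, O3 and N1.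

How high is the barrier on the way to that saddle point? And how far does that number differ from one level of theory to another, with the structures left exactly as they are? The saddle point and the minima on both sides are optimised at B3LYP-D3(BJ)/def2-SVP, and every other level we write up is a single point on those geometries. Here the level is B3LYP-D3(BJ)/def2-SVP in the gas phase, energies are told in electronic energy and a barrier is measured from the separated molecules, save where something else is named.

We begin at the geometry's own level, where the calculation gives a 4.3 kcal/mol barrier at B3LYP-D3(BJ)/def2-SVP in the gas phase, in electronic energy, above the separated molecules. Keeping the name of the method and taking its other basis set, we write down a 3.7 kcal/mol barrier at B3LYP-D3(BJ)/6-31G(d)//B3LYP-D3(BJ)/def2-SVP in the gas phase, in electronic energy, above the separated molecules. Two further single points share one name, and the one we take up now gives a 6.7 kcal/mol barrier at M06-2X/6-31G(d)//B3LYP-D3(BJ)/def2-SVP in the gas phase, in electronic energy, above the separated molecules. Its companion on the other basis set gives a 9.2 kcal/mol barrier at M06-2X/6-311+G(d,p)//B3LYP-D3(BJ)/def2-SVP in the gas phase, in electronic energy, above the separated molecules. A further name on the board brings a 7.5 kcal/mol barrier at PBE0-D3(BJ)/def2-TZVP//B3LYP-D3(BJ)/def2-SVP in the gas phase, in electronic energy, above the separated molecules. The row closes with a 9.8 kcal/mol barrier at ωB97X-D/6-311+G(d,p)//B3LYP-D3(BJ)/def2-SVP in the gas phase, in electronic energy, above the separated molecules.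

Now the other end of the path: what separates the two sides of the drawing once the ring is closed? We keep the same order of levels. At the geometry's own level we have a -54.2 kcal/mol reaction energy at B3LYP-D3(BJ)/def2-SVP in the gas phase, in electronic energy, between the separate, relaxed molecules of the two sides. Beside it we write a -56.3 kcal/mol reaction energy at B3LYP-D3(BJ)/6-31G(d)//B3LYP-D3(BJ)/def2-SVP in the gas phase, in electronic energy, between the separate, relaxed molecules of the two sides. The next pair starts with a -59.6 kcal/mol reaction energy at M06-2X/6-31G(d)//B3LYP-D3(BJ)/def2-SVP in the gas phase, in electronic energy, between the separate, relaxed molecules of the two sides. Its companion entry is a -53.0 kcal/mol reaction energy at M06-2X/6-311+G(d,p)//B3LYP-D3(BJ)/def2-SVP in the gas phase, in electronic energy, between the separate, relaxed molecules of the two sides. The calculation then adds a -56.1 kcal/mol reaction energy at PBE0-D3(BJ)/def2-TZVP//B3LYP-D3(BJ)/def2-SVP in the gas phase, in electronic energy, between the separate, relaxed molecules of the two sides. This row closes with a -53.5 kcal/mol reaction energy at ωB97X-D/6-311+G(d,p)//B3LYP-D3(BJ)/def2-SVP in the gas phase, in electronic energy, between the separate, relaxed molecules of the two sides.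

Back to the barriers: how far does each single point stand from the geometry's own level? We go down the row in the same order. Set against B3LYP-D3(BJ)/def2-SVP, B3LYP-D3(BJ)/6-31G(d)//B3LYP-D3(BJ)/def2-SVP moves the barrier, counted from the separated molecules, by 0.6 kcal/mol: the two values count as about the same; both barriers are in electronic energy in the gas phase. Moving to the next entry, set against B3LYP-D3(BJ)/def2-SVP, M06-2X/6-31G(d)//B3LYP-D3(BJ)/def2-SVP raises the barrier, counted from the separated molecules, by 2.4 kcal/mol; both barriers are in electronic energy in the gas phase. For its companion, set against B3LYP-D3(BJ)/def2-SVP, M06-2X/6-311+G(d,p)//B3LYP-D3(BJ)/def2-SVP raises the barrier, counted from the separated molecules, by 4.9 kcal/mol; both barriers are in electronic energy in the gas phase. One line further down, set against B3LYP-D3(BJ)/def2-SVP, PBE0-D3(BJ)/def2-TZVP//B3LYP-D3(BJ)/def2-SVP raises the barrier, counted from the separated molecules, by 3.2 kcal/mol; both barriers are in electronic energy in the gas phase. To close the row, set against B3LYP-D3(BJ)/def2-SVP, ωB97X-D/6-311+G(d,p)//B3LYP-D3(BJ)/def2-SVP raises the barrier, counted from the separated molecules, by 5.5 kcal/mol; both barriers are in electronic energy in the gas phase.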